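In the ketene `CC[C:5](C)=[C:6]=O`, C5 carries an ethyl group and a methyl group and is double-bonded to C6, which has a terminal oxygen. In the aldehyde `FC(F)[CH:8]=[O:2]`, C8 carries a hydrogen and a difluoromethyl group and is double-bonded to O2.

What stands on the other side of the arrow? One molecule, `CC[C@@:5]1(C)[C:6](=O)[O:2][C@@H:8]1C(F)F`, with a four-membered ring of three carbons and one oxygen.

The step drawn here, read from left to right, is a [2+2] cycloaddition of a ketene with a carbonyl compound to a beta-lactone.

Which bonds are new, and which are gone? C5-C8 forms, joining the ketene carbon that bears the two alkyl groups to the aldehyde carbon. C6-O2 forms, joining the central ketene carbon to the aldehyde oxygen. C5-C6 drops to a single bond, and C8-O2 drops to a single bond.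

What does each reacting atom hold in the product? C5 is bonded to four carbons. C8 is bonded to two carbons, one oxygen and one hydrogen. Each of the two is a stereocentre, with its configuration given in the drawing. C6 has three neighbours, C5, O2 and its terminal oxygen, and O2 links C6 to C8.

The comparison is of electronic energies in the gas phase; a reaction energy is the difference between the separate, relaxed molecules of the two sides; one set of geometries, optimised at B3LYP-D3(BJ)/def2-SVP, serves both levels.

The reaction energy of this step is -39.0 kcal/mol at M06-2X/def2-TZVP, -40.9 kcal/mol at ωB97M-V/def2-TZVP; the shift is -1.9 kcal/mol.

Among the 383 steps counted for this class, the shift has a median of -1.7 kcal/mol, eight of ten from -2.2 kcal/mol to -1.2 kcal/mol; this step is among those counted and lies inside that span.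

With a further step of this class in hand, the reaction energy at ωB97M-V/def2-TZVP is estimated as the one at M06-2X/def2-TZVP less 1.7 kcal/mol; the margin is 0.5 kcal/mol, as far as that span reaches from the median; the margin tells how well the one level can stand in for the other in this class, not how accurate either is.

On this step: -39.0 kcal/mol less 1.7 kcal/mol gives -40.7 kcal/mol; the calculation at ωB97M-V/def2-TZVP has -40.9 kcal/mol, a gap of 0.2 kcal/mol, inside the margin.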